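`N[CH:8]1[NH:9][CH2:5]CN[CH:3]1O`

A ring of five atoms, C3, H5, C5, N9 and C8, holds the changing bonds at the saddle point of the reaction `N[CH:8]1[NH:9][CH2:5]CN[CH:3]1O>>N[CH-:8]/[NH+:9]=[CH:5]\CN[CH2:3]O`. Sorted by what happens to the bonds, this step stands with steps that start from one molecule, from two public data sets, recomputed at one level, in which likewise a carbon-hydrogen bond forms, a carbon-carbon bond breaks, a carbon-hydrogen bond breaks and a carbon-nitrogen single bond becomes a double bond. The class takes in which changing bonds share an atom and leaves out all else in a structure; in size the members go up to 10 non-hydrogen atoms. The reactant `N[CH:8]1[NH:9][CH2:5]CN[CH:3]1O` is a saturated six-membered ring with two ring nitrogens, N9 and a second one across the ring from it. C8 and C3 are adjacent ring carbons, each with one hydrogen: C8 bears an amino group and is bonded to N9, and C3 bears a hydroxyl group and is bonded to the second ring nitrogen. C5, on the other side of N9, is a methylene carbon, and H5 is one of its two hydrogens. C3-C8 breaks, so the ring opens. C5-H5 breaks and C3-H5 forms, between two carbons linked through N9 and C8 in the reactant. C5-N9 rises to a double bond. The product `N[CH-:8]/[NH+:9]=[CH:5]\CN[CH2:3]O` is an open chain in which C5 bears one hydrogen, N9 a formal positive charge, and C8 a formal negative charge beside its amino group and one hydrogen; C3 now bears two hydrogens, its hydroxyl group and the chain's other nitrogen. Measured from the minimum at the reactant end of the path, the two barriers share one level, B3LYP-D3(BJ)/def2-SVP in the gas phase, which also gave geometries and harmonic frequencies; in this class one molecule passes through the saddle point. Zero-point energy is what a molecule's vibrations keep at absolute zero; a barrier takes in its change from starting point to saddle point. For this step the calculation gives 79.0 kcal/mol in electronic energy and 73.0 kcal/mol with zero-point energy: its correction is -6.0 kcal/mol. In the 69 steps counted for this class the median correction is -5.8 kcal/mol, four in five from -6.5 kcal/mol to -4.4 kcal/mol; this step's correction lies inside that range. Taking 5.8 kcal/mol off the electronic barrier of each of these steps gave the one with zero-point energy to within 1.4 kcal/mol in at least four cases in five: the margin to keep. Tried on this step: 79.0 kcal/mol with 5.8 kcal/mol taken off comes to 73.2 kcal/mol; the calculation gives 73.0 kcal/mol: 0.2 kcal/mol off, inside the margin. On the same geometries the more reliable ωB97M-V/def2-TZVP gives this step an electronic barrier of 90.3 kcal/mol.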